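Let us begin with the ring of five atoms in which the bonds change, and write the step on the board: `CCC/[C:7](C)=[S+:1]/[O-:4].C[C:6]#[CH:9]>>CCC[C@:7]1(C)[S:1][O:4][C:6](C)=[CH:9]1`. The ring runs C7, S1, O4, C6, C9 and back to C7. Three of those atoms come from `CCC/[C:7](C)=[S+:1]/[O-:4]`, where C7 carries a methyl group and a propyl chain, and two come from `[CH:9]#[C:6]C`, where C6 carries a methyl group and C9 a hydrogen.

The step drawn here, read from left to right, is a 1,3-dipolar cycloaddition of a sulfine (a thiocarbonyl oxide) to an alkyne.

Now we read across the arrow. C7-C9 forms. O4-C6 forms. That makes two new bonds, and they close the ring of the product. C7-S1 is drawn double on the left and drops to a single bond on the right. C9-C6 is drawn triple on the left and double on the right. The formal charges on S1 and O4 are gone from the drawing of the product.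

How high is the saddle point between these two ends? From which zero do we count it, and does the number stay put when we change the level on the same geometries? Before we write any energy, we fix the convention: barriers are counted from the separated molecules; unless something else is named they are given in electronic energy, in the gas phase, at ωB97M-V/def2-TZVP//B3LYP-D3(BJ)/def2-SVP. For our saddle point the calculation gives a 24.1 kcal/mol barrier in electronic energy above the separated molecules at ωB97M-V/def2-TZVP//B3LYP-D3(BJ)/def2-SVP in the gas phase.

Now the starting point. The second number for the same saddle point is a 27.9 kcal/mol barrier in electronic energy above the complex of the two partners at ωB97M-V/def2-TZVP//B3LYP-D3(BJ)/def2-SVP in the gas phase. How far apart do the two zeros lie at the level of the geometry itself? Counted from the complex of the two partners the barrier in electronic energy at B3LYP-D3(BJ)/def2-SVP in the gas phase is 6.5 kcal/mol higher than counted from the separated molecules. Keep basis-set superposition in mind: with a double-zeta basis, partners that sit close use each other's basis functions, so the complex and the saddle point both come out a few kcal/mol too low relative to the separated molecules.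

Next we leave every geometry where it is and change the method for the energy alone. What does each level give? With the saddle point and the minima on both sides kept as optimised at B3LYP-D3(BJ)/def2-SVP, the barrier in electronic energy above the separated molecules in the gas phase comes to 14.8 kcal/mol at B3LYP-D3(BJ)/def2-SVP, 13.9 kcal/mol at B3LYP-D3(BJ)/6-31G(d), 19.6 kcal/mol at M06-2X/6-311+G(d,p), 17.1 kcal/mol at M06-2X/6-31G(d) and 24.1 kcal/mol at ωB97M-V/def2-TZVP. We put these beside the geometry's own entry and take the differences one at a time. First on the board, set against B3LYP-D3(BJ)/def2-SVP, B3LYP-D3(BJ)/6-31G(d)//B3LYP-D3(BJ)/def2-SVP moves the barrier, counted from the separated molecules, by 0.9 kcal/mol, which counts as about the same, both in electronic energy in the gas phase. Second, set against B3LYP-D3(BJ)/def2-SVP, M06-2X/6-31G(d)//B3LYP-D3(BJ)/def2-SVP raises the barrier, counted from the separated molecules, by 2.3 kcal/mol, both in electronic energy in the gas phase. Third, set against B3LYP-D3(BJ)/def2-SVP, M06-2X/6-311+G(d,p)//B3LYP-D3(BJ)/def2-SVP raises the barrier, counted from the separated molecules, by 4.8 kcal/mol, both in electronic energy in the gas phase.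

Where does the step lead? We find a reaction energy in electronic energy between the minima at the two ends of the path at ωB97M-V/def2-TZVP//B3LYP-D3(BJ)/def2-SVP in the gas phase that comes to -45.2 kcal/mol. We also find a reaction energy in electronic energy between the minima at the two ends of the path at B3LYP-D3(BJ)/def2-SVP in the gas phase that comes to -53.2 kcal/mol.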